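Bonds to make and break, by label, come off this drawing: `O[c:7]1[nH][n:9][cH:3][cH:5]1>>O[C:7]12N[N:9]1[CH:3]=[CH:5]2`.
The steps of one class all share one pattern of changing bonds between the same elements; in this step a carbon-nitrogen bond forms, an aromatic carbon-carbon bond becomes a double bond, an aromatic carbon-carbon bond becomes a single bond, two aromatic carbon-nitrogen bonds become single bonds and an aromatic nitrogen-nitrogen bond becomes a single bond; the members are steps that start from one molecule, taken from two public data sets and computed anew. The class takes in which changing bonds share an atom and leaves out all else in a structure; in size the members go up to 10 non-hydrogen atoms.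

C7-N9 is the one new bond, and no bond breaks outright. C7-C5 drops to a single bond, C3-C5 rises to a double bond, and C3-N9 drops to a single bond. The reactant is a pyrazole, one five-membered aromatic ring, and going round it one meets C7, the unlabelled nitrogen, N9, C3 and C5. C7 carries the hydroxyl group and has C5 and the unlabelled nitrogen as ring neighbours. The unlabelled nitrogen carries the ring's one N-H. N9 carries no hydrogen, and C3 and C5 carry one hydrogen each. C7 and N9 are linked through the unlabelled nitrogen on one side and through C5 and C3 on the other. The product has two rings fused along the new C7-N9 bond: a three-membered ring of C7, N9 and the unlabelled nitrogen, and a four-membered ring of C7, C5, C3 and N9. C7 now bears four single bonds, to oxygen, to both nitrogens and to C5, and N9 bears three single bonds, to C7, to C3 and to the unlabelled nitrogen.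

Both barriers are electronic energies in the gas phase, counted from the minimum at the reactant end of the path, on geometries from B3LYP-D3(BJ)/def2-SVP. At B3LYP-D3(BJ)/def2-SVP this step's barrier is 97.0 kcal/mol, at ωB97M-V/def2-TZVP 91.6 kcal/mol: a move by -5.4 kcal/mol. Of its class 55 steps are computed alike: for them that move has a median of -5.1 kcal/mol, and eight of ten lie between -5.6 kcal/mol and -4.1 kcal/mol: this step lies inside that span. For a next step of this class computed alike, add the class's median to its barrier at B3LYP-D3(BJ)/def2-SVP and allow 1.0 kcal/mol either way for the barrier at ωB97M-V/def2-TZVP: in the class itself that held for eight of ten or more of the steps. Taken as it is, this step's barrier at B3LYP-D3(BJ)/def2-SVP misses the one at ωB97M-V/def2-TZVP by 5.4 kcal/mol; with the median added the sum reads 91.9 kcal/mol and misses by 0.3 kcal/mol: within the allowance. This step is one of the 55 steps counted.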